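Reading `O=[C:7]=[C:9](Cl)Cl.C[C:5]#[C:6]C#N>>C[C:5]1=[C:6](C#N)[C:9](Cl)(Cl)[C:7]1=O` from left to right, two bonds have to be made, C9-C6 and C7-C5. In the drawing C9-C7 drops to a single bond. C5-C6 is drawn triple on the left and double on the right. C7 carries the oxygen atom and C9 the two chlorine atoms, while C5 carries the methyl group and C6 the cyano group. In the product C5, C6, C9 and C7 make up a four-membered ring, with the carbon-oxygen double bond and the cyano group drawn intact. As drawn, from left to right, this step is a [2+2] cycloaddition of a ketene with an alkyne to a cyclobutenone.

A barrier for this step is a barrier at some level, and the present discussion concerns three levels and this one saddle point. The saddle point and the minima on both sides were optimised at B3LYP-D3(BJ)/def2-SVP. The calculations at PBE0-D3(BJ)/def2-SVP and ωB97X-D/def2-TZVP are single points on those structures. How high is the barrier at the level of the optimisation? What do the two single-point levels give for the same saddle point and the same minima? How far from the reference does each of those barriers lie, and in which direction?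

What follows is electronic energy at B3LYP-D3(BJ)/def2-SVP in the gas phase, with each barrier counted from the separated molecules, wherever nothing else is named. On that footing the step has a barrier of 14.9 kcal/mol at B3LYP-D3(BJ)/def2-SVP in the gas phase, in electronic energy, above the separated molecules. Keeping the basis set of the optimisation and changing the functional, the calculation arrives at a barrier of 13.3 kcal/mol at PBE0-D3(BJ)/def2-SVP//B3LYP-D3(BJ)/def2-SVP in the gas phase, in electronic energy, above the separated molecules. The remaining level changes functional and basis set alike, and for it the step has a barrier of 23.4 kcal/mol at ωB97X-D/def2-TZVP//B3LYP-D3(BJ)/def2-SVP in the gas phase, in electronic energy, above the separated molecules.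

Now the reaction energies, taken in the same order. For the overall change from the two reactants to the ring, the calculation has a reaction energy of -51.9 kcal/mol at B3LYP-D3(BJ)/def2-SVP in the gas phase, in electronic energy, between the separate, relaxed molecules of the two sides. Keeping the basis set and changing the functional brings a reaction energy of -60.8 kcal/mol at PBE0-D3(BJ)/def2-SVP//B3LYP-D3(BJ)/def2-SVP in the gas phase, in electronic energy, between the separate, relaxed molecules of the two sides. The remaining level returns a reaction energy of -50.7 kcal/mol at ωB97X-D/def2-TZVP//B3LYP-D3(BJ)/def2-SVP in the gas phase, in electronic energy, between the separate, relaxed molecules of the two sides.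

The open question left is the distance of each single-point barrier from the reference, again level by level. With B3LYP-D3(BJ)/def2-SVP as the reference, PBE0-D3(BJ)/def2-SVP//B3LYP-D3(BJ)/def2-SVP gives a barrier, counted from the separated molecules, that is 1.6 kcal/mol lower, in electronic energy in the gas phase. With B3LYP-D3(BJ)/def2-SVP as the reference, ωB97X-D/def2-TZVP//B3LYP-D3(BJ)/def2-SVP gives a barrier, counted from the separated molecules, that is 8.5 kcal/mol higher, in electronic energy in the gas phase.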